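In `CC(C)=[C:2](N)[CH2:9][C-:3]=[NH2+:6]>>CC(C)=[C:2](N)[C:3]([NH2:6])=[CH2:9]` the groups at the reacting atoms can be read from the drawing: C2 bears an amino group and a double bond to a carbon with two methyl groups, C9 is a methylene group between C2 and C3, and C3 carries a formal negative charge and a double bond to N6, which has two hydrogens and a formal positive charge. A carbon-carbon bond forms, a carbon-carbon bond breaks, a carbon-carbon single bond becomes a double bond and a carbon-nitrogen double bond becomes a single bond: this pattern the step shares with the other members of its class, steps that start from one molecule, all from a public data set, all recomputed alike. Of a structure only the changing bonds, and which of them have an atom in common, decide on membership; 10 non-hydrogen atoms is the largest member's size. In the reactant `CC(C)=[C:2](N)[CH2:9][C-:3]=[NH2+:6]`, the two opposite formal charges stand on neighbouring atoms, and C3 has no hydrogen: its neighbours are C9 and N6. C2-C9 breaks and C2-C3 forms in the same step, which carries C2, with its amino group and its double bond, from C9 to C3. In that step C3-N6 drops to a single bond and C3-C9 rises to a double bond. At the saddle point C2, C3 and C9 form a three-membered ring, with N6 outside it. The product `[CH2:9]=[C:3]([NH2:6])[C:2](N)=C(C)C` has a new C2-C3 bond between two carbon-carbon double bonds; C3 now bears the amino group of N6, C9 is a terminal methylene group, and both formal charges are gone. Counted from the minimum at the reactant end of the path: electronic energies, gas phase, geometries from B3LYP-D3(BJ)/def2-SVP throughout. 33.3 kcal/mol at B3LYP-D3(BJ)/def2-SVP, 35.8 kcal/mol at ωB97M-V/def2-TZVP: this step's barrier moves by +2.5 kcal/mol between the two. In its class, 137 steps computed alike, the same change comes to +3.5 kcal/mol in the median and to between +1.8 kcal/mol and +5.4 kcal/mol in eight of ten: this step lies inside that span. For a next step of this class computed alike, add the class's median to its barrier at B3LYP-D3(BJ)/def2-SVP and allow 1.9 kcal/mol either way for the barrier at ωB97M-V/def2-TZVP: it held in eight of ten or more of these steps. With nothing added this step's barriers at B3LYP-D3(BJ)/def2-SVP and at ωB97M-V/def2-TZVP lie 2.5 kcal/mol apart; once the median is added the distance is 1.0 kcal/mol (the sum: 36.8 kcal/mol): within the allowance. This step is itself among the 137 steps counted.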